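Shown `COC(=O)C[C:2]1=[C:9](C)[CH2:7]O[CH2:5]1>>COC(=O)C[c:2]1[c:9](C)[cH:7]o[cH:5]1.[H][H]`, the forecaster thought of the two ring hydrogens H7 and H5 leaving in one movement. As drawn, from left to right, this step is a loss of dihydrogen from a five-membered ring (a 1,4-elimination across the ring).

What does the drawing settle by itself? It settles the connections. The ring oxygen stands between C5 and C7. C7 carries H7, and C5 carries H5. The ring double bond joins C2 and C9. C2 carries the methylene group of the ester side chain, and C9 carries a methyl group. The bond H7-H5 forms, while H7-C7 and C5-H5 break.

How hard should that be, judged from the drawing alone? The forecaster reasoned that the two hydrogens would have to approach each other across the ring while their carbon-hydrogen bonds were only partly broken. It argued that this should add to the barrier. The forecaster thought that the ring oxygen would give the emerging ring less stabilization than a carbon-carbon double bond would. The forecaster judged that the methyl group and the ester-bearing methylene would have a small effect. The forecaster concluded that these considerations gave a definite figure for the barrier.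

What should the geometry look like at the top of the climb? The forecaster expected H7-C7 to be stretched at the transition state. It reasoned that the hydrogens would have to come close before the carbon-hydrogen bonds gave up much of their strength. H7-H5 should then be short already at that point. The forecaster pictured the bond changes as roughly midway, with the transition state near the middle of the path.

Each of these points needs a number, and the distances can come before the energies. What separates H7 and H5 once they have left the ring? The calculation has H7-H5 at 0.76 Å at the product end of the path. And what separates them at the transition state? The optimised structure has H7-H5 at 1.06 Å at the transition state. The forecast of 1.00 Å for H7-H5 came out 0.06 Å too short, which counts as a hit.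

The next thing to ask about is a bond that breaks. How far has the carbon-hydrogen bond on C7 stretched? The path opens with H7-C7 at 1.11 Å at the reactant end of the path and arrives at H7-C7 at 1.51 Å at the transition state. On this bond, the forecast of 1.38 Å for H7-C7 came out 0.13 Å too short.

Does the other side of the ring behave the same way? Its bond starts from C5-H5 at 1.11 Å at the reactant end of the path. H7-C7 at the transition state, 1.51 Å, and C5-H5, 1.51 Å, are about the same.

Lengths give one measure, and bond orders give another. The charges are IAO charges and the bond orders are of Wiberg's kind, in the IAO basis, at B3LYP-D3(BJ)/def2-SVP. What do the changing bonds look like on that second measure? The transition state carries an H7-H5 bond order of 0.42 at the transition state, an H7-C7 bond order of 0.46 and a C5-H5 bond order of 0.46. Inside the ring, the computed structure has a C7-C9 bond order of 1.22, a C2-C5 bond order of 1.23 and a C9-C2 bond order of 1.55.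

How far has each bond travelled? H7-C7 has made 50% of its change in bond order, and C5-H5 has made 51% of its change in bond order. For the bond between the hydrogens, H7-H5 has made 42% of its change in bond order. The three forming and breaking bonds have made 48% of their change in bond order on average. The blind forecast that the transition state would be central holds: the saddle point is central.

Is there a hidden stop on the way there? The path has a single stage. What of the two bonds that break? Along the path C5-H5 and H7-C7 change together, and at the transition state, C5-H5 and H7-C7 are about equally far along.

Where does the charge sit while this happens? The two departing hydrogens begin with 0.12 e on H7 at the reactant end of the path and 0.12 e on H5. At the transition state they carry 0.00 e on H7 at the transition state and -0.01 e on H5. The two ring carbons that lose them begin with -0.03 e on C7 at the reactant end of the path and -0.03 e on C5. At the transition state these carbons carry 0.01 e on C7 at the transition state and 0.01 e on C5.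

What remains is the cost, and a cost needs a stated convention. The level is ωB97M-V/def2-TZVP//B3LYP-D3(BJ)/def2-SVP in the gas phase and the energies are given in enthalpy, unless something else is named; a barrier is counted from the reactant at its lowest located minimum. What does the whole step come to? Between the two sides stands a 9.6 kcal/mol reaction energy in enthalpy between the separate, relaxed molecules of the two sides at ωB97M-V/def2-TZVP//B3LYP-D3(BJ)/def2-SVP in the gas phase.

Does a surrounding medium move the climb? Going from the gas phase to the SMD (solvation model based on density) continuum model of acetonitrile at B3LYP-D3(BJ)/def2-SVP, in electronic energy, moves the barrier, counted from the reactant at its lowest located minimum, by 0.4 kcal/mol, which counts as about the same. The other medium tells its own part of that. Going from the gas phase to the SMD (solvation model based on density) continuum model of toluene at B3LYP-D3(BJ)/def2-SVP, in electronic energy, moves the barrier, counted from the reactant at its lowest located minimum, by 0.4 kcal/mol, which counts as about the same.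

How high is the climb itself, and how much does it depend on the method? The barrier in enthalpy above the reactant at its lowest located minimum in the gas phase, always with the saddle point and the minima on both sides as optimised at B3LYP-D3(BJ)/def2-SVP, comes to 47.1 kcal/mol at B3LYP-D3(BJ)/def2-SVP, 48.8 kcal/mol at B3LYP-D3(BJ)/def2-TZVP, 52.3 kcal/mol at M06-2X/6-31G(d), 51.8 kcal/mol at M06-2X/def2-TZVP and 50.0 kcal/mol at ωB97M-V/def2-TZVP. The blind forecast of 49.0 kcal/mol for the barrier in enthalpy above the reactant at its lowest located minimum at ωB97M-V/def2-TZVP//B3LYP-D3(BJ)/def2-SVP in the gas phase came out 1.0 kcal/mol too low, which counts as a hit.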